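The groups on the reacting atoms can be read from the reaction as drawn, `FC(F)[C:5]#[N+:2][S-:6].CC[C:9](C1CC1)=[O:1]>>CC[C@:9]1(C2CC2)[S:6][N:2]=[C:5](C(F)F)[O:1]1`. As drawn, from left to right, this step is a 1,3-dipolar cycloaddition of a nitrile sulfide to a carbonyl group.

In the nitrile sulfide, three atoms form an unbranched chain: C5, N2 and S6. C5 is joined to N2 by a triple bond, N2 carries a formal positive charge, and S6 carries a formal negative charge. S6 is the end of the molecule and bears no substituent. The one group on the chain stands on C5: a difluoromethyl group, whose carbon holds two fluorine atoms and one hydrogen atom. No bond within that group changes in this step.

The partner is a ketone. Its carbonyl carbon is C9, joined to O1 by a double bond. C9 also carries an ethyl group, attached through its methylene carbon, and a cyclopropyl group, attached through a ring carbon. A cyclopropyl group is a ring of three carbon atoms. No bond within the ethyl or the cyclopropyl group changes in this step.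

Four bonds change between the labelled atoms. At one end of the chain, the new bond C5-O1 forms, joining the nitrile carbon to the carbonyl oxygen. At the other end, the new bond S6-C9 forms, joining the sulfur to the carbonyl carbon. C5-N2, drawn as a triple bond in the reactant, is drawn as a double bond in the product. O1-C9 drops to a single bond. The nitrogen-sulfur link is drawn as single on both sides of the arrow.

The product holds a new ring of five atoms, with no formal charges. In it, C5 bears O1, the double bond to N2 and the difluoromethyl group. C9 bears O1, S6, the ethyl group and the cyclopropyl group, four different substituents, and the product is drawn with one configuration at that centre.

In this class two molecules meet at the saddle point; level, geometries and harmonic frequencies: B3LYP-D3(BJ)/def2-SVP; ideal gases, 298.15 K, 1 atm each; barriers count from the separated molecules. From electronic to Gibbs free energy a barrier adds three changes: zero-point energy, thermal enthalpy, and entropy times minus the temperature. 3.3 kcal/mol in electronic energy, 18.1 kcal/mol in free energy: a correction of +14.8 kcal/mol. By itself the entropy term is +14.1 kcal/mol: two molecules that moved freely are one unit at the saddle point, and that motion is now vibration. 42 reactions counted for the class: a median correction of +13.8 kcal/mol, four in five between +12.3 kcal/mol and +15.1 kcal/mol; here it lies inside that range. Among these reactions a correction of +13.8 kcal/mol brought the electronic barrier to the one in free energy, within a margin of 1.5 kcal/mol, in at least four cases in five. For this reaction the sum is 17.1 kcal/mol, the computed barrier 18.1 kcal/mol: a gap of 1.0 kcal/mol, inside the margin.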